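I begin with the drawing: `C/[N:2]=[CH:6]/[O:4][c:8]1cccc(-c2ncco2)c1>>C[N:2]([CH:6]=[O:4])[c:8]1cccc(-c2ncco2)c1`. The forecaster thought that N2 should attack C8 while C8-O4 breaks. As drawn, from left to right, this step is a Chapman rearrangement.

I read the structures for myself now. On the left, the aryl ring is tied through C8 to O4. O4 is tied to C6, and C6 is double-bonded to N2. N2 carries the methyl group. On the right, the same ring sits on N2, and C6 has a double bond to O4. So C8-N2 forms and C8-O4 breaks in the same step. O4-C6 rises to a double bond, and C6-N2 drops to a single bond. I commit to that reading and move on.

What would the step cost? The forecaster thought that the arrangement of N2, C6, O4 and C8 should force poor overlap at C8. The forecaster expected the aryl ring to pay for the partial tetrahedral character at C8. The forecaster concluded that both costs should land on the barrier. The forecaster judged that the new amide carbonyl should be worth more than the carbon-nitrogen double bond of the reactant, so the step should be clearly exergonic. The two partial bonds should have similar lengths, with C8-N2 a little longer than C8-O4. The forecaster concluded that the exergonic drive and the symmetric geometry should place the saddle point near the middle of the path.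

Now I go to the optimised structures. I take the breaking bond. The calculation has a C8-O4 distance of 1.38 Å at the reactant end of the path and a C8-O4 distance of 1.75 Å at the transition state. The forecast of 1.90 Å for C8-O4 proved 0.15 Å too long, which counts as a hit.

The forming bond is my next stop. Against a C8-N2 distance of 1.42 Å at the product end of the path, the saddle point has a C8-N2 distance of 1.87 Å at the transition state. On that distance, the forecast of 2.02 Å for C8-N2 proved 0.15 Å too long, which counts as a hit.

Is this one motion? The saddle point has a single imaginary frequency of 631i cm-1. Of the stretching of the two forming and breaking bonds in the imaginary mode, C8-O4 makes up 60%.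

I turn to the bonding, and the bond orders are of Wiberg's kind, in the IAO basis and the charges are IAO charges, at B3LYP-D3(BJ)/def2-SVP. The saddle point carries a bond order of 0.49 for C8-N2 at the transition state and a bond order of 0.54 for C8-O4. The two remaining bonds of the chain stand at a bond order of 1.32 for O4-C6 and a bond order of 1.60 for C6-N2. I check the charges on the two heteroatoms as well. Oxygen has -0.29 e on O4 at the reactant end of the path and -0.39 e on O4 at the transition state. Nitrogen has -0.32 e on N2 at the reactant end of the path and -0.23 e on N2 at the transition state.

How far has each bond come? C8-N2 stands at 46% of its change in bond order, and C8-O4 stands at 46% of its change in bond order. C8-O4 and C8-N2 are about equally far along at the transition state. As for the place of the saddle point on the path, the blind forecast that the transition state would be central holds: the saddle point is central. The path has a single stage.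

The energies remain, and I have saved them for the end. The level is ωB97M-V/def2-TZVP//B3LYP-D3(BJ)/def2-SVP in the gas phase, the energies are given in free energy (low modes after Grimme, 1 atm) and a barrier is counted from the minimum at the reactant end of the path, unless something else is named. The whole step comes with a -18.3 kcal/mol reaction energy at ωB97M-V/def2-TZVP//B3LYP-D3(BJ)/def2-SVP in the gas phase, in free energy (low modes after Grimme, 1 atm), between the minima at the two ends of the path. The climb comes out as a 42.0 kcal/mol barrier at ωB97M-V/def2-TZVP//B3LYP-D3(BJ)/def2-SVP in the gas phase, in free energy (low modes after Grimme, 1 atm), above the minimum at the reactant end of the path. The blind forecast of 38.0 kcal/mol for the barrier in free energy (low modes after Grimme, 1 atm) above the minimum at the reactant end of the path at ωB97M-V/def2-TZVP//B3LYP-D3(BJ)/def2-SVP in the gas phase proved 4.0 kcal/mol too low.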